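Which bonds change in the step `c1ccc([C@@H:1]([CH:7]=[CH2:4])[O:8][C:6]#[N:5])nc1>>c1ccc(/[CH:1]=[CH:7]\[CH2:4][N:5]=[C:6]=[O:8])nc1`, and how high is its barrier? The bond to be made is N5-C4, and the bond to be broken is O8-C1. As drawn, from left to right, this step is a [3,3]-sigmatropic rearrangement of an allylic cyanate or thiocyanate to an isocyanate or isothiocyanate.

The reactant `[CH2:4]=[CH:7][C@@H:1]([O:8][C:6]#[N:5])c1ccccn1` is built around C1, a stereocentre drawn with a defined configuration. C1 carries one hydrogen, the oxygen O8, the alkene carbon C7 and a pyridine ring, attached through the ring carbon next to the ring nitrogen. That six-membered ring holds none of the labelled atoms. O8 links C1 to C6, the carbon of the cyano group, and C6 is triply bonded to the terminal nitrogen N5; neither of these two atoms carries hydrogen. C7 carries one hydrogen and is doubly bonded to C4, a terminal carbon with two hydrogens. Read along the bonds, the labelled atoms make an open chain, N5, C6, O8, C1, C7, C4, with N5 and C4 at its two ends.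

At the saddle point these six reacting atoms form a ring. In the same step four further bonds change their order: C6-O8 rises to a double bond, N5-C6 drops from a triple to a double bond, C1-C7 rises to a double bond, and C7-C4 drops to a single bond.

The product `[O:8]=[C:6]=[N:5][CH2:4]/[CH:7]=[CH:1]\c1ccccn1` is an isocyanate in which C4, now a saturated carbon with two hydrogens, bears the nitrogen N5. C1 is no longer a stereocentre: it bears one hydrogen and the pyridine ring on a double bond drawn with the ring and C4 cis to each other.

Geometries from B3LYP-D3(BJ)/def2-SVP; on them electronic energies in the gas phase, barriers from the reactant at its lowest located minimum. This step's barrier reads 13.8 kcal/mol at B3LYP/def2-SVP and 11.7 kcal/mol at B3LYP-D3(BJ)/def2-SVP, a move by -2.1 kcal/mol. Among the 165 steps of its class computed alike the median move is -1.8 kcal/mol; between -2.7 kcal/mol and -0.8 kcal/mol lie eight of ten: this step lies inside that span. In eight of ten or more of these steps the class's median, added to the barrier at B3LYP/def2-SVP, gave the barrier at B3LYP-D3(BJ)/def2-SVP to within 1.0 kcal/mol: on a next step of the class computed alike allow for that much. This step's own sum, 12.0 kcal/mol, misses its barrier at B3LYP-D3(BJ)/def2-SVP by 0.3 kcal/mol: within the allowance.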